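Question: which bonds change in `C1CC([NH2+:1][BH3-:3])C1.C[N:5]=[CH2:6]>>C1CC([NH:1][BH2:3])C1.C[NH:5][CH3:6]`, and what barrier does the step have? The step drawn here, read from left to right, is a transfer of two hydrogens from an amine borane to an imine. H1-N1 and B3-H3 have to break, H1-N5 and H3-C6 have to form, and C6-N5 drops to a single bond. In the amine borane `[BH3-:3][NH2+:1]C1CCC1`, N1 carries a cyclobutyl group, two hydrogens, one of them H1, and B3, with a formal positive charge. B3 carries three hydrogens, one of them H3, and a formal negative charge. The imine `[CH2:6]=[N:5]C` has a methyl group on N5 and ends in the methylene carbon C6. In the amine `C[NH:5][CH3:6]`, N5 now bears the former H1 and C6 has become a methyl carbon holding the former H3. In `[BH2:3][NH:1]C1CCC1`, N1 keeps one hydrogen, B3 keeps two, and both atoms are formally neutral. Both barriers count from the separated molecules, at B3LYP-D3(BJ)/def2-SVP in the gas phase, with geometries and harmonic frequencies of that level; in this class two molecules meet at the saddle point. To the electronic barrier is added the change in zero-point energy, the energy that a molecule's vibrations keep even at absolute zero. With zero-point energy the barrier of this step reads 3.4 kcal/mol, in electronic energy 5.1 kcal/mol: they differ by the correction, -1.7 kcal/mol. Four in five corrections among 113 counted steps of this class fall between -1.9 kcal/mol and -0.8 kcal/mol; the median is -1.4 kcal/mol; the step told here lies inside that range. Taking 1.4 kcal/mol off the electronic barrier of each of these steps gave the one with zero-point energy to within 0.6 kcal/mol in at least four cases in five: the margin to keep. The rule's answer for this step is 3.7 kcal/mol, the calculated barrier 3.4 kcal/mol; they part by 0.3 kcal/mol: inside the margin. This step's electronic barrier is better taken from ωB97M-V/def2-TZVP, which on the same geometries gives 13.7 kcal/mol.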